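Put yourself in the forecaster's seat. What could it see? It had two structures, the bonds that change, the level and the medium. What it lacked was any number from the calculation: no energy, no length, no bond order.

Here is the step as drawn: `CCOC(=O)[C:5]#[N+:6][O-:8].FC(F)(F)[C:3]#[CH:9]>>CCOC(=O)[c:5]1[n:6][o:8][cH:9][c:3]1C(F)(F)F`. As drawn, from left to right, this step is a 1,3-dipolar cycloaddition of a nitrile oxide to an alkyne. Partner A is `CCOC(=O)[C:5]#[N+:6][O-:8]`, which bears C5, N6 and O8, and partner B is `[CH:9]#[C:3]C(F)(F)F`, which bears C3 and C9.

Read the drawing with me. In partner A, C5 is joined to N6 by a triple bond, N6 carries the formal positive charge, O8 carries the negative one, and C5 bears the ester group. In partner B, C3 and C9 share a triple bond, C3 bears the trifluoromethyl group and C9 a hydrogen. Two bonds form, C5-C3 and O8-C9, and a five-membered ring closes through C3, C5, N6, O8 and C9. The triple bonds C5-N6 and C3-C9 both end up inside that ring.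

So what would you reason from this drawing alone? The forecaster reasoned that the two pi systems would rearrange into the ring with a strong release of energy, so the transition state should come before the midpoint of bond formation. It expected both forming bonds to be far longer there than in the final ring, and it concluded that the transition state would be early.

What about the barrier? The forecaster argued that the ester group on C5 would pull electron density out of partner A. It expected the trifluoromethyl group on C3 to do the same to partner B, and it judged that the frontier orbitals would then be mismatched. The forecaster reasoned that this mismatch should push the barrier up. It also thought that the trifluoromethyl group at the forming C5-C3 bond would add to the cost. It expected a large entropic penalty as well for bringing two molecules together.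

And the two forming bonds? The forecaster reasoned that C5-C3 would normally be the more advanced of the two, because the carbon end of the dipole should carry the larger lobe. It expected the trifluoromethyl group on C3 to stretch that bond a little, and it guessed that the two lengths would be fairly close with C5-C3 the shorter.

Let us open the calculation. How many stages does the path have? The path has a single stage.

Go to the saddle point, where the optimised structure has C5-C3 at 2.26 Å at the transition state. The forecast of 2.25 Å for C5-C3 was 0.01 Å too short, which counts as a hit. On the oxygen side the structure has O8-C9 at 2.27 Å. The forecast of 2.35 Å for O8-C9 was 0.08 Å too long, which counts as a hit. For comparison, the ring of the product has C5-C3 at 1.44 Å at the product end of the path and O8-C9 at 1.34 Å.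

A word on terms: by bond order is meant the Wiberg bond order in the IAO basis, by charge the IAO charge, at B3LYP-D3(BJ)/def2-SVP. How far have the two new bonds come? C5-C3 stands at 21% of its change in bond order at the transition state, and O8-C9 stands at 18% of its change in bond order. The two forming bonds have made 20% of their change in bond order on average. The bonds already present in partner A and partner B stand at N6-O8 with a bond order of 1.47, C5-N6 with a bond order of 2.10 and C3-C9 with a bond order of 2.59. The blind forecast that the transition state would be early holds: this is an early transition state. C5-C3 and O8-C9 are about equally far along at the transition state, with a synchronicity of 0.93 at the transition state.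

Let us turn to the energies. The setting, unless another is named: free energy (harmonic, 1 atm), B3LYP-D3(BJ)/def2-TZVP//B3LYP-D3(BJ)/def2-SVP, the gas phase, with a barrier measured from the separated molecules.

Which pair of frontier orbitals lies closer? The gap from the HOMO of partner B to the LUMO of partner A at B3LYP-D3(BJ)/def2-SVP, 7.0 eV, is smaller than the gap from the HOMO of partner A to the LUMO of partner B at B3LYP-D3(BJ)/def2-SVP, 7.3 eV.

What does it cost to bend the two molecules into their shapes at the saddle point? The electronic distortion energy of partner A at B3LYP-D3(BJ)/def2-SVP in the gas phase, 15.8 kcal/mol, is larger than that of partner B, 7.5 kcal/mol. Here is the whole balance. The 15.8 kcal/mol of electronic energy to distort partner A, the 7.5 kcal/mol of electronic energy to distort partner B and the electronic interaction energy of -16.3 kcal/mol between them add up to the barrier of 7.0 kcal/mol in electronic energy above the separated molecules at B3LYP-D3(BJ)/def2-SVP in the gas phase.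

Where does the path end? The calculation arrives at a reaction energy that comes to -61.5 kcal/mol between the separate, relaxed molecules of the two sides, in free energy (harmonic, 1 atm) at B3LYP-D3(BJ)/def2-TZVP//B3LYP-D3(BJ)/def2-SVP in the gas phase.

Finally, how high is the climb that a pair of molecules must make? The calculation comes to a 24.0 kcal/mol barrier above the separated molecules, in free energy (harmonic, 1 atm) at B3LYP-D3(BJ)/def2-TZVP//B3LYP-D3(BJ)/def2-SVP in the gas phase. The blind forecast of 26.0 kcal/mol for the barrier in free energy (harmonic, 1 atm) above the separated molecules at B3LYP-D3(BJ)/def2-TZVP//B3LYP-D3(BJ)/def2-SVP in the gas phase was 2.0 kcal/mol too high, which counts as a hit. For steps of this kind the more reliable ωB97M-V/def2-TZVP puts the reaction energy about 10 kcal/mol lower than B3LYP-D3(BJ)/def2-TZVP does, which would make it about -72 kcal/mol in free energy for this step.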